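`[CH2:2]=[CH:1][CH:4]=[CH2:3].O=C1CCC[C:8](Cl)=[CH:6]1`

I start with the ring of six reacting atoms at the saddle point: C2, C1, C4, C3, C8, C6. I trace it once round. The four carbons C2, C1, C4, C3 belong to the diene `[CH2:2]=[CH:1][CH:4]=[CH2:3]`. The other two, C6 and C8, are the ring alkene of `O=C1[CH:6]=[C:8](Cl)CCC1`. C8 bears the chlorine. C6 stands next to the carbonyl carbon.

Now the bonds. C2-C6 forms. C3-C8 forms. C2-C1 drops to a single bond. C4-C3 drops to a single bond. C6-C8 drops to a single bond. C1-C4 rises to a double bond. That gives `O=C1CCC[C@:8]2(Cl)[CH2:3][CH:4]=[CH:1][CH2:2][C@H:6]12`, a new cyclohexene fused to the old ketone ring along C6-C8. I write the whole step down: `[CH2:2]=[CH:1][CH:4]=[CH2:3].O=C1CCC[C:8](Cl)=[CH:6]1>>O=C1CCC[C@:8]2(Cl)[CH2:3][CH:4]=[CH:1][CH2:2][C@H:6]12`. The approach located in the calculation is the exo one.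

The geometries come next. The saddle point and the minima on both sides were optimised at B3LYP-D3(BJ)/def2-SVP. Every other level is a single point on those structures. What does a change of level do to the numbers of this one step? How high is the barrier at the geometry's own level?

I fix the convention: what follows is electronic energy at B3LYP-D3(BJ)/def2-SVP in the gas phase wherever nothing else is named, with each barrier counted from the separated molecules. At the geometry's own level the optimised saddle point has a barrier of 18.3 kcal/mol in electronic energy above the separated molecules at B3LYP-D3(BJ)/def2-SVP in the gas phase. The product side comes with a -42.2 kcal/mol reaction energy in electronic energy between the separate, relaxed molecules of the two sides at B3LYP-D3(BJ)/def2-SVP in the gas phase.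

I turn to the level of the same name that lacks the dispersion term. There I find a barrier of 30.3 kcal/mol in electronic energy above the separated molecules at B3LYP/def2-SVP//B3LYP-D3(BJ)/def2-SVP in the gas phase. As for the shift, in electronic energy in the gas phase, the change from B3LYP-D3(BJ)/def2-SVP to B3LYP/def2-SVP//B3LYP-D3(BJ)/def2-SVP raises the barrier, counted from the separated molecules, by 11.9 kcal/mol. For the two sides, this single point yields a -31.2 kcal/mol reaction energy in electronic energy between the separate, relaxed molecules of the two sides at B3LYP/def2-SVP//B3LYP-D3(BJ)/def2-SVP in the gas phase.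

One level is left. Its single points put the step at a barrier of 24.2 kcal/mol in electronic energy above the separated molecules at ωB97X-D/6-311+G(d,p)//B3LYP-D3(BJ)/def2-SVP in the gas phase. The reaction itself comes out as a -44.6 kcal/mol reaction energy in electronic energy between the separate, relaxed molecules of the two sides at ωB97X-D/6-311+G(d,p)//B3LYP-D3(BJ)/def2-SVP in the gas phase. Against the geometry's own level, in electronic energy in the gas phase, the change from B3LYP-D3(BJ)/def2-SVP to ωB97X-D/6-311+G(d,p)//B3LYP-D3(BJ)/def2-SVP raises the barrier, counted from the separated molecules, by 5.8 kcal/mol.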